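`CC(C)(C)/[CH:2]=[CH:6]/[CH2:3][SiH:5](C)C>>CC(C)(C)[C@H:2]([SiH:5](C)C)[CH:6]=[CH2:3]`

`C[SiH:5](C)[CH2:3]/[CH:6]=[CH:2]/c1ccc(C#N)cc1>>C[SiH:5](C)[C@H:2](c1ccc(C#N)cc1)[CH:6]=[CH2:3]`

The two reactions drawn here belong to one class: read from left to right, each is a 1,3-silyl shift of an allylsilane.

Both reactions start from the same framework and change the same bonds. A dimethylsilyl group, silicon Si5 with two methyl groups and a hydrogen, stands on the methylene carbon C3. C3 is joined to C6, and C6 carries a double bond to C2. The silicon changes carbons: the Si5-C3 bond breaks and the Si5-C2 bond forms. C6-C2 drops to a single bond, and C3-C6 rises to a double bond.

The one group that is changed is the substituent on C2. The tert-butyl member has a tert-butyl group there. The 4-cyanophenyl member has a benzene ring there, bonded to C2 through one ring carbon, with a cyano group on the ring carbon opposite. This group therefore sits directly on an atom that gains a bond, the carbon that receives the silicon. Each product has a carbon, C2, that carries four different groups: a hydrogen, the dimethylsilyl group, the changed group and a vinyl group made of C6 and C3, with C3 now a terminal methylene.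

The zero of both barriers is the reactant at its lowest located minimum; electronic energy and the level B3LYP-D3(BJ)/def2-SVP hold for every barrier here; no structure is optimised anew in the solvent model: the geometries are the gas-phase ones; a gap is called only where it is larger than 1.0 kcal/mol.

For the tert-butyl member the barrier in the gas phase is 52.1 kcal/mol, for the 4-cyanophenyl member it is 46.2 kcal/mol: the 4-cyanophenyl member has the lower one, by 5.9 kcal/mol.

The tert-butyl member comes to a barrier of 51.9 kcal/mol in a conductor-like polarizable continuum model of toluene, the 4-cyanophenyl member to one of 45.1 kcal/mol, a gap of 6.8 kcal/mol with the 4-cyanophenyl member as the lower.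

The change from the gas phase to the conductor-like model of toluene moves the tert-butyl member's barrier by -0.2 kcal/mol and the 4-cyanophenyl member's by -1.1 kcal/mol; the gap, the 4-cyanophenyl member's barrier less the tert-butyl member's, goes from -5.9 kcal/mol to -6.8 kcal/mol: a move of 0.9 kcal/mol.

Over 245 counted pairs, made of 186 reactions of this class, a gap moves by 0.2 kcal/mol in the median where a barrier moves by 0.6 kcal/mol (sizes alone), and by 0.5 kcal/mol or less in eight pairs of ten; of the 158 pairs whose gap is called in the gas phase, the order is kept in the conductor-like model of toluene by 154, turned round by none and too close to call for 4; this pair is one of those counted.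

As for a further pair of this class, the gap in the gas phase carries over to the conductor-like model of toluene as it is, within 0.5 kcal/mol in eight cases of ten; a single barrier is another matter: its median move, 0.6 kcal/mol, is at least twice the gap's, 0.2 kcal/mol; these numbers leave aside how near the continuum model comes to the truth.

For this pair the gap's move is 0.9 kcal/mol: beyond the 0.5 kcal/mol of eight in ten; the pair's order holds: the 4-cyanophenyl member has the lower barrier in the gas phase and in the conductor-like model of toluene.

How often such an estimate holds was counted on some computed cases of the class; for further cases it may hold less often.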